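`Fc1cc(F)cc([C:7]#[N+:9][S-:8])c1.CS[CH:6]=[CH2:5]`

Two bonds have to be made in this step, C7-C6 and S8-C5, and the drawing to keep in mind is `Fc1cc(F)cc([C:7]#[N+:9][S-:8])c1.CS[CH:6]=[CH2:5]>>CS[C@@H:6]1[C:7](c2cc(F)cc(F)c2)=[N:9][S:8][CH2:5]1`. No bond is drawn as breaking outright. C6-C5 drops to a single bond, and C7-N9 goes from triple as drawn on the left to double as drawn on the right.

As drawn, from left to right, this step is a 1,3-dipolar cycloaddition of a nitrile sulfide to an alkene.

Reading the left side: C7 carries the benzene ring with two fluorine atoms, each meta to C7, and is joined to N9, which is joined to S8. N9 has the formal plus charge and S8 the formal minus charge. The partner is an alkene: C6 bears the methylthio group and one hydrogen, and C5 is the methylene end.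

Reading the right side: C7 is bonded to C6, S8 is bonded to C5, and N9 lies between C7 and S8, so C5, C6, C7, N9 and S8 make up a ring. The drawn product has a five-membered ring holding one nitrogen and one sulfur, and the formal charges are gone. The benzene ring stays on C7 and the methylthio group stays on C6. Worth noting for my own use: the carbon of the nitrile end goes to the sulfur-bearing alkene carbon, and the terminal sulfur goes to the methylene end.

Now the path, from the reactant end forward. Bookkeeping for later: energies are given in electronic energy at B3LYP-D3(BJ)/def2-SVP in the gas phase, unless something else is named, and a barrier is counted from the complex of the two partners. Also: the bond orders are of Wiberg's kind, in the IAO basis.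

Where on the path does the transition state lie? The transition state lies at 41% of the stretch of the path in which the bonds change. Judged by how far the bond changes have come, the transition state is early. The path runs in one stage.

How high is it? In the calculation the climb comes out as a barrier in electronic energy above the complex of the two partners at B3LYP-D3(BJ)/def2-SVP in the gas phase that comes to 14.9 kcal/mol. Right beside it stands a barrier in electronic energy above the complex of the two partners at ωB97M-V/def2-TZVP//B3LYP-D3(BJ)/def2-SVP in the gas phase that comes to 17.5 kcal/mol.

The atoms to look at next are C7 and C6 on one side, S8 and C5 on the other. What lengths and bond orders do C7-C6 and S8-C5 have beyond the transition state, and where is the energy there? At 51% of the stretch of the path in which the bonds change the electronic energy at B3LYP-D3(BJ)/def2-SVP in the gas phase is 13.6 kcal/mol above the complex of the two partners, with C7-C6 at 2.15 Å (bond order 0.43), S8-C5 at 2.58 Å (0.42).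

And what do C7-C6 and S8-C5 show towards the close of that stretch? At 98% of that stretch the energy is -23.6 kcal/mol, with C7-C6 at 1.61 Å (bond order 0.95), S8-C5 at 2.09 Å (0.89).

The point at 98% of that stretch is not the path's end: its energy stands 12.6 kcal/mol above the minimum at the product end of the path. The calculation gives a reaction energy of -36.2 kcal/mol in electronic energy between the minima at the two ends of the path at B3LYP-D3(BJ)/def2-SVP in the gas phase. On the same geometries the more reliable ωB97M-V/def2-TZVP gives this step a reaction energy of -45.6 kcal/mol.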